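`COC(=O)[C:6](=[O:3])[CH2:5][SiH:1](C)C`

Look first at the left-hand structure. C5 is a methylene carbon, and it carries a silicon, Si1, that bears two methyl groups and a hydrogen. Next to C5 stands C6, a ketone carbon with its double bond to O3, and on the far side of C6 sits a methyl ester group.

Here is the step as drawn: `COC(=O)[C:6](=[O:3])[CH2:5][SiH:1](C)C>>COC(=O)[C:6]([O:3][SiH:1](C)C)=[CH2:5]`.

The step drawn here, read from left to right, is a 1,3-shift of a silyl group from carbon to oxygen.

Read the bonds off the drawing. Si1-O3 forms and Si1-C5 breaks, while C5-C6 rises to a double bond and C6-O3 drops to a single bond.

How high a climb would you expect from the structures alone? The forecaster reasoned that bond breaking and bond making should run at once. The forecaster pictured silicon as roughly five-coordinate on the way. The ester group should make the ketone more electrophilic and, the forecaster mistakenly supposed, its oxygen a better partner for silicon, though the electron-withdrawing ester in fact makes that oxygen a weaker donor. The emerging double bond should be conjugated with the ester carbonyl, which would ease the transition state. Two methyl groups and a hydrogen should leave silicon more willing to expand its coordination. And the overall balance? The forecaster reasoned that the stronger silicon-oxygen bond should outweigh the swap of the carbonyl double bond for a carbon-carbon double bond. Conjugation with the ester group should favour the product further.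

Now you need energies. What follows is electronic energy at ωB97M-V/def2-TZVP on geometries from B3LYP-D3(BJ)/def2-SVP in the gas phase wherever nothing else is named, with each barrier counted from the reactant at its lowest located minimum.

The calculation arrives at a barrier of 33.0 kcal/mol in electronic energy above the reactant at its lowest located minimum at ωB97M-V/def2-TZVP//B3LYP-D3(BJ)/def2-SVP in the gas phase.

On the height of the climb, the blind forecast of 30.0 kcal/mol for the barrier in electronic energy above the reactant at its lowest located minimum at ωB97M-V/def2-TZVP//B3LYP-D3(BJ)/def2-SVP in the gas phase lies 3.0 kcal/mol under the calculated value.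

What happens as you change the kind of energy? The next rung is a barrier of 31.9 kcal/mol in electronic energy with zero-point energy above the reactant at its lowest located minimum at ωB97M-V/def2-TZVP//B3LYP-D3(BJ)/def2-SVP in the gas phase. After that you reach a barrier of 31.6 kcal/mol in enthalpy above the reactant at its lowest located minimum at ωB97M-V/def2-TZVP//B3LYP-D3(BJ)/def2-SVP in the gas phase. Then comes a barrier of 32.4 kcal/mol in free energy (harmonic, 1 atm) above the reactant at its lowest located minimum at ωB97M-V/def2-TZVP//B3LYP-D3(BJ)/def2-SVP in the gas phase.

What is the treatment of low modes after Grimme? It places each vibration's entropy between that of a harmonic oscillator and that of a free rotor, the softer the vibration the closer to the rotor.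

With that treatment you find a barrier of 32.3 kcal/mol in free energy (low modes after Grimme, 1 atm) above the reactant at its lowest located minimum at ωB97M-V/def2-TZVP//B3LYP-D3(BJ)/def2-SVP in the gas phase. The other standard state gives a barrier of 32.4 kcal/mol in free energy (harmonic, 1 M) above the reactant at its lowest located minimum at ωB97M-V/def2-TZVP//B3LYP-D3(BJ)/def2-SVP in the gas phase and a barrier of 32.3 kcal/mol in free energy (low modes after Grimme, 1 M) above the reactant at its lowest located minimum at ωB97M-V/def2-TZVP//B3LYP-D3(BJ)/def2-SVP in the gas phase.

What if you keep the structures and change the level? Keeping the structures of the saddle point and of the minima on both sides as B3LYP-D3(BJ)/def2-SVP gave them, the barrier in electronic energy above the reactant at its lowest located minimum in the gas phase is 36.3 kcal/mol at B3LYP-D3(BJ)/def2-SVP, 35.0 kcal/mol at B3LYP/6-31G(d), 37.2 kcal/mol at M06-2X/6-311+G(d,p) and 33.0 kcal/mol at ωB97M-V/def2-TZVP. Take the shifts in turn. Going from B3LYP-D3(BJ)/def2-SVP to B3LYP/6-31G(d)//B3LYP-D3(BJ)/def2-SVP, in electronic energy in the gas phase, lowers the barrier, counted from the reactant at its lowest located minimum, by 1.3 kcal/mol. Likewise, going from B3LYP-D3(BJ)/def2-SVP to M06-2X/6-311+G(d,p)//B3LYP-D3(BJ)/def2-SVP, in electronic energy in the gas phase, moves the barrier, counted from the reactant at its lowest located minimum, by 0.9 kcal/mol, which counts as about the same.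

Where does the step lead? The path ends with a reaction energy of -12.1 kcal/mol in electronic energy between the minima at the two ends of the path at ωB97M-V/def2-TZVP//B3LYP-D3(BJ)/def2-SVP in the gas phase. The geometry's own level shows a reaction energy of -10.4 kcal/mol in electronic energy between the minima at the two ends of the path at B3LYP-D3(BJ)/def2-SVP in the gas phase. The step also has a reaction energy of -14.3 kcal/mol in electronic energy between the separate, relaxed molecules of the two sides at ωB97M-V/def2-TZVP//B3LYP-D3(BJ)/def2-SVP in the gas phase.

The blind forecast of -15.0 kcal/mol for the reaction energy in electronic energy between the separate, relaxed molecules of the two sides at ωB97M-V/def2-TZVP//B3LYP-D3(BJ)/def2-SVP in the gas phase lies 0.7 kcal/mol under the calculated value and counts as a hit.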